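Which groups stand at the reacting atoms in `Br[c:4]1[n:9][n:5][cH:7][n:10][n:2]1.CO[C:6]#[CH:11]>>CO[C:6]1=[CH:11][C@:4]2(Br)[N:9]=[N:5][C@H:7]1[N:10]=[N:2]2`? In `Br[c:4]1[n:9][n:5][cH:7][n:10][n:2]1`, bromine sits on C4 and hydrogen on C7, the two carbons of a six-membered ring whose other four atoms, N9, N5, N10 and N2, are nitrogens. In the alkyne `[CH:11]#[C:6]OC`, a methoxy group sits on C6 and hydrogen on C11.

The step drawn here, read from left to right, is a Diels-Alder reaction of an azine with an alkyne.

What stands on the other side? The product `CO[C:6]1=[CH:11][C@:4]2(Br)[N:9]=[N:5][C@H:7]1[N:10]=[N:2]2` is one bicyclic molecule with C4 and C7 as its bridgeheads. Three two-atom bridges join them: N9 and N5, N2 and N10, C11 and C6. Any two of these bridges make a six-membered ring.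

Which bonds are new? Two bonds form: C4-C11 joins the bromine-bearing carbon to the hydrogen-bearing end of the alkyne, and C7-C6 joins the hydrogen-bearing ring carbon to the methoxy-bearing end.

Which bonds are gone? As drawn, no link between two atoms breaks; the bond orders differ instead. The triple bond C11-C6 is a double bond in the product. N9-N5 and N2-N10 rise to double bonds, and C4-N9, C4-N2, N5-C7 and N10-C7 drop to single bonds.

All energies are electronic energies in the gas phase; one set of geometries, optimised at B3LYP-D3(BJ)/def2-SVP, serves both levels; reaction energies are differences between the separate, relaxed molecules of the two sides.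

For this step the calculation gives a reaction energy of -40.6 kcal/mol at B3LYP/def2-SVP and of -48.3 kcal/mol at B3LYP-D3(BJ)/def2-SVP; that is a shift of -7.7 kcal/mol.

For this class (182 counted steps), the shift has its median at -8.8 kcal/mol; -11.0 kcal/mol to -6.9 kcal/mol holds eight of ten; this step, one of those counted, lies inside that span.

As to a further step of the class, the class's rule gives that step's reaction energy at B3LYP-D3(BJ)/def2-SVP as the one at B3LYP/def2-SVP less 8.8 kcal/mol, usually to within 2.2 kcal/mol (how far that span reaches from its median); it is the shift's spread that the margin measures: how near either level comes to the true value is another matter.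

This step by the rule: -40.6 kcal/mol less 8.8 kcal/mol comes to -49.4 kcal/mol; the value computed at B3LYP-D3(BJ)/def2-SVP is -48.3 kcal/mol; the difference, 1.1 kcal/mol, is inside the margin; taken over unchanged, the value at B3LYP/def2-SVP would lie 7.7 kcal/mol from the one at B3LYP-D3(BJ)/def2-SVP.

How often such an estimate holds was counted on some computed cases of the class; for further cases it may hold less often.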